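`O=[S@:9]1[CH2:8][C:2](F)=[CH:7][CH2:4][O:3]1`

The ring to keep in view is the six-membered one of the sultine, running S9, C8, C2, C7, C4, O3 and closing back on S9: `O=[S@:9]1[CH2:8][C:2](F)=[CH:7][CH2:4][O:3]1>>O=[S:9]=[O:3].F[C:2](=[CH2:8])[CH:7]=[CH2:4]`. The step drawn here, read from left to right, is a retro-hetero-Diels-Alder loss of sulfur dioxide from a sultine to a diene. In the reactant S9 is a stereocentre: it carries a doubly bonded oxygen outside the ring and single bonds to C8 and O3. C8 and C4 are methylene carbons, C2 carries the fluorine and is doubly bonded to C7, and C7 bears one hydrogen. Two bonds break, C8-S9 and C4-O3, and the ring opens into two molecules. In the sulfur dioxide, O3-S9 rises to a double bond, and S9 now bears two doubly bonded oxygens and nothing else. In the diene, C8-C2 and C7-C4 each rise to a double bond, C2-C7 drops to a single bond, and C8 and C4 are now terminal methylene ends. The two barriers are taken from the reactant at its lowest located minimum; one level serves throughout, B3LYP-D3(BJ)/def2-SVP, for geometries and harmonic frequencies too; free energies are for an ideal gas at 1 atm, 298.15 K; in this class one molecule passes through the saddle point. This step's numbers are for its exo transition state. The Gibbs free energy of activation is the electronic barrier plus the changes in zero-point energy and thermal enthalpy, plus the entropy term, which is minus the temperature times the change in entropy. A correction of -2.1 kcal/mol leads from this step's barrier of 19.4 kcal/mol in electronic energy to 17.3 kcal/mol in free energy. The entropy term alone comes to -0.4 kcal/mol: a single molecule keeps its translation and nearly all its rotation on the way to the saddle point. Four in five of 324 counted steps of the class show a correction from -2.3 kcal/mol to -1.2 kcal/mol, median -1.9 kcal/mol; this step's correction lies inside that range. With 1.9 kcal/mol taken off, the electronic barrier met the barrier in free energy within 0.7 kcal/mol in at least four of five counted steps; the same serves for a further step of the class. For this step the median correction gives 17.5 kcal/mol, the computed barrier 17.3 kcal/mol: a gap of 0.2 kcal/mol, inside the margin.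

How often such an estimate holds was counted on some computed cases of the class; for further cases it may hold less often.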